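I start at the reactant end and read the reaction as drawn: `COC(=O)[C:4](C)=[N+:8]=[N-:1].C[C:2]#[C:9]C1OCCO1>>COC(=O)[C@:4]1(C)[N:8]=[N:1][C:2](C)=[C:9]1C1OCCO1`. Two molecules. I take them one at a time.

The left one is `COC(=O)[C:4](C)=[N+:8]=[N-:1]`. C4 carries a methyl group and the methyl ester group. C4 is joined to N8, and N8 is joined to the terminal N1. N8 bears the formal plus charge, N1 the formal minus charge. The right one is `C[C:2]#[C:9]C1OCCO1`. C2 and C9 are the two alkyne carbons. C2 carries a methyl group. C9 carries a five-membered ring with two oxygens, attached through the ring carbon between them. As drawn, from left to right, this step is a 1,3-dipolar cycloaddition of a diazo compound to an alkyne.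

Now the right-hand side: `COC(=O)[C@:4]1(C)[N:8]=[N:1][C:2](C)=[C:9]1C1OCCO1`. I count the new ring: C4, N8, N1, C2, C9. Five atoms. Two bonds form, C4-C9 and N1-C2. I read the pairing off the labels: the diazo carbon C4 goes to C9, the carbon with the ring, and N1 goes to C2, the carbon with the methyl group. C4-N8 drops to a single bond. C9-C2 is drawn triple on the left and double on the right. The ester group stays on C4 in the drawing. C4 now holds four different neighbours.

Three things are open for me: where the transition state lies, how far the forming bonds have come there, and how high the barrier stands. I need a scale for that. What follows is electronic energy at B3LYP-D3(BJ)/def2-SVP in the gas phase, with each barrier counted from the complex of the two partners, wherever nothing else is named. Bond orders are Wiberg bond orders in the IAO basis and charges are IAO charges.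

My eyes go to C4-C9 and N1-C2. 25% of the way along the stretch of the path in which the bonds change, the electronic energy at B3LYP-D3(BJ)/def2-SVP in the gas phase lies 21.5 kcal/mol above the complex of the two partners; C4-C9 measures 2.38 Å (bond order 0.18), N1-C2 measures 2.33 Å (0.18).

Where does the transition state lie? The transition state is reached at 35% of the stretch of the path in which the bonds change.

What do C4-C9 and N1-C2 measure there? 35% of the way along the stretch of the path in which the bonds change, the electronic energy at B3LYP-D3(BJ)/def2-SVP in the gas phase lies 22.6 kcal/mol above the complex of the two partners; C4-C9 measures 2.28 Å (bond order 0.28), N1-C2 measures 2.22 Å (0.29).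

How far have the two forming bonds come at that point? Early or late is judged here by the bond orders: on average the two forming bonds have come 28% of their way at the transition state (early under 40%, late over 60%), which makes it early; the place on the way, in per cent of the stretch, is a second measure.

How high is the barrier? The calculation gives a barrier of 22.6 kcal/mol in electronic energy above the complex of the two partners at B3LYP-D3(BJ)/def2-SVP in the gas phase. Beside it stands a barrier of 23.7 kcal/mol in electronic energy above the complex of the two partners at ωB97M-V/def2-TZVP//B3LYP-D3(BJ)/def2-SVP in the gas phase.

The path runs in one stage.

Beyond the transition state I stay with C4-C9 and N1-C2. 49% of the way along the stretch of the path in which the bonds change, the electronic energy at B3LYP-D3(BJ)/def2-SVP in the gas phase lies 19.7 kcal/mol above the complex of the two partners; C4-C9 measures 2.12 Å (bond order 0.46), N1-C2 measures 2.07 Å (0.47).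

From the point at 49% of that stretch the energy has 57.4 kcal/mol yet to fall to the minimum at the product end of the path. The step carries a -37.7 kcal/mol reaction energy in electronic energy between the minima at the two ends of the path at B3LYP-D3(BJ)/def2-SVP in the gas phase.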